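How does the step `N[C:8](=O)[CH2:5]C[N:4]=[O:9]>>N[C:8](=O)[O:9][N:4]1C[CH2:5]1` run, and how high is its barrier?

Start with the drawn structures. In the reactant C8 is the carbonyl carbon of the amide group, and it carries the amino group and C5, a methylene carbon. A second methylene carbon joins C5 to N4, and N4 is double-bonded to O9 in the nitroso group. In the product C8 sits on O9, while N4 closes a three-membered ring with C5 and that second methylene carbon. So C5-C8 breaks, C5-N4 forms, C8-O9 forms and N4-O9 drops to a single bond. At the transition state the reacting atoms form a ring of four atoms.

Now to what the structures led a forecaster to think. The forecaster expected C8-O9 to form ahead of C5-N4. The forecaster reasoned that bonding of O9 to C8 would weaken C5-C8 and that C5 would swing onto N4 only then. The forecaster pictured two stages within the one saddle: addition at the carbonyl carbon, then cleavage of C5-C8 with ring closure. The forecaster argued that breaking C5-C8 without a good leaving group and building a three-membered ring should both add to the barrier. It judged that the transition state would be central.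

Two conventions come in here. Barriers are counted from the minimum at the reactant end of the path; unless something else is named they are given in electronic energy, in the gas phase, at B3LYP-D3(BJ)/def2-SVP. The bond orders are of Wiberg's kind, in the IAO basis.

Start with the three bonds C5-N4, C8-O9 and C5-C8. 1% into the stretch of the path in which the bonds change, the electronic energy at B3LYP-D3(BJ)/def2-SVP in the gas phase stands at 33.0 kcal/mol above the minimum at the reactant end of the path; C5-N4 is 2.16 Å long (bond order 0.05), C8-O9 is 2.38 Å long (0.02), C5-C8 is 1.75 Å long (0.85).

Where does the transition state lie? The transition state comes at 51% of the stretch of the path in which the bonds change. Look at the same three bonds there. 51% into the stretch of the path in which the bonds change, the electronic energy at B3LYP-D3(BJ)/def2-SVP in the gas phase stands at 92.8 kcal/mol above the minimum at the reactant end of the path; C5-N4 is 1.74 Å long (bond order 0.56), C8-O9 is 2.01 Å long (0.27), C5-C8 is 2.18 Å long (0.29). At the transition state, C5-N4 is further along than C8-O9. The blind forecast that the transition state would be central holds: judged by how far the bond changes have come at the transition state, 51% on average (under 40% early, over 60% late), the transition state is central; the per cent of the stretch says where it lies on the way, which is another measure.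

The climb to this saddle comes out as a barrier in electronic energy above the minimum at the reactant end of the path at ωB97M-V/def2-TZVP//B3LYP-D3(BJ)/def2-SVP in the gas phase that comes to 92.7 kcal/mol. Beside it stands a barrier in electronic energy above the minimum at the reactant end of the path at B3LYP-D3(BJ)/def2-SVP in the gas phase that comes to 92.8 kcal/mol. The blind forecast of 46.0 kcal/mol for the barrier in electronic energy above the minimum at the reactant end of the path at B3LYP-D3(BJ)/def2-SVP in the gas phase came out 46.8 kcal/mol too low.

Do the bonds change together or one after the other? Along the path C8-O9 lags behind C5-C8. Where do C5-C8 and C8-O9 each reach the middle of their change? C5-C8 reaches half of its change at 41% of the stretch of the path in which the bonds change, and C8-O9 reaches half of its change at 65% of that stretch. For the timing of the two new bonds, the blind forecast that C8-O9 would change before C5-N4 along the path has the numbers leaning against it: they put C5-N4 ahead, though not by enough on every measure for a firm call. On the shape of the path, the forecast that the path would run in two stages does not hold: the path has a single stage.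

Finally, the point at 51% of the stretch of the path in which the bonds change is not the path's end: its energy stands 88.6 kcal/mol above the minimum at the product end of the path. The step has a reaction energy of 4.2 kcal/mol in electronic energy between the minima at the two ends of the path at B3LYP-D3(BJ)/def2-SVP in the gas phase.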